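Look at what sits on the reacting atoms in `Clc1ccc([N:5]=[N+:6]=[N-:1])cc1.C/[CH:7]=[CH:2]/CC#N>>C[C@@H:7]1[N:1]=[N:6][N:5](c2ccc(Cl)cc2)[C@H:2]1CC#N`. N5 carries the aryl ring with its para chlorine, and N1 is the terminal nitrogen of the azide. C7 carries a methyl group. C2 carries a methylene that bears the cyano group. As drawn, from left to right, this step is a 1,3-dipolar cycloaddition of an azide to an alkene. N5-C2 and N1-C7 are the new bonds, while C2-C7 and N5-N6 each drop to a single bond. The product holds a ring of five atoms.

What would you expect from the drawing alone? You would expect the cyano group to give no real bias because a methylene insulates it from the double bond. The forecaster reasoned that the alkene is essentially unactivated. The forecaster argued that substitution at both alkene carbons should raise the barrier. The para chlorine was thought to help only marginally. The forecaster concluded that no strong pairing of the partners should accelerate the addition. The forecaster expected a clearly exothermic step because two new sigma bonds should outweigh the alkene pi bond and part of the azide pi bonding. The forecaster reasoned that the lost azide delocalization should soften this somewhat.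

So how high is the climb? The setting, unless another is named: electronic energy, ωB97M-V/def2-TZVP//B3LYP-D3(BJ)/def2-SVP, the gas phase, with a barrier measured from the separated molecules. The calculation gives a 19.4 kcal/mol barrier at ωB97M-V/def2-TZVP//B3LYP-D3(BJ)/def2-SVP in the gas phase, in electronic energy, above the separated molecules. The blind forecast of 25.0 kcal/mol for the barrier in electronic energy above the separated molecules at ωB97M-V/def2-TZVP//B3LYP-D3(BJ)/def2-SVP in the gas phase lies 5.6 kcal/mol over the calculated value.

Now walk up the ladder of energies. The first rung is a 20.4 kcal/mol barrier at ωB97M-V/def2-TZVP//B3LYP-D3(BJ)/def2-SVP in the gas phase, in electronic energy with zero-point energy, above the separated molecules. The next is a 19.9 kcal/mol barrier at ωB97M-V/def2-TZVP//B3LYP-D3(BJ)/def2-SVP in the gas phase, in enthalpy, above the separated molecules. Then you reach a 33.5 kcal/mol barrier at ωB97M-V/def2-TZVP//B3LYP-D3(BJ)/def2-SVP in the gas phase, in free energy (harmonic, 1 atm), above the separated molecules. Treat the low modes differently and you read a 34.7 kcal/mol barrier at ωB97M-V/def2-TZVP//B3LYP-D3(BJ)/def2-SVP in the gas phase, in free energy (low modes after Grimme, 1 atm), above the separated molecules.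

What about the standard state? The standard state names the concentration at which the molecules are counted: for a dissolved species the usual choice is a mole of it in each litre, and for a gas it is a fixed pressure. On that footing the calculation has a 31.6 kcal/mol barrier at ωB97M-V/def2-TZVP//B3LYP-D3(BJ)/def2-SVP in the gas phase, in free energy (harmonic, 1 M), above the separated molecules. Its companion is a 32.8 kcal/mol barrier at ωB97M-V/def2-TZVP//B3LYP-D3(BJ)/def2-SVP in the gas phase, in free energy (low modes after Grimme, 1 M), above the separated molecules.

Where does the count start? Everything so far starts from the separated molecules. The two partners also form a complex at the reactant end of the path, and that minimum is a second zero. From there you find a 26.3 kcal/mol barrier at ωB97M-V/def2-TZVP//B3LYP-D3(BJ)/def2-SVP in the gas phase, in electronic energy, above the complex of the two partners. The free-energy counterpart is a 29.5 kcal/mol barrier at ωB97M-V/def2-TZVP//B3LYP-D3(BJ)/def2-SVP in the gas phase, in free energy (harmonic, 1 M), above the complex of the two partners.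

And where does the step lead? The path shows a reaction energy of -23.1 kcal/mol at ωB97M-V/def2-TZVP//B3LYP-D3(BJ)/def2-SVP in the gas phase, in electronic energy, between the minima at the two ends of the path. It also shows a reaction energy of -18.7 kcal/mol at B3LYP-D3(BJ)/def2-SVP in the gas phase, in electronic energy, between the minima at the two ends of the path. The step has a reaction energy of -31.4 kcal/mol at ωB97M-V/def2-TZVP//B3LYP-D3(BJ)/def2-SVP in the gas phase, in electronic energy, between the separate, relaxed molecules of the two sides. The blind forecast of -31.0 kcal/mol for the reaction energy in electronic energy between the separate, relaxed molecules of the two sides at ωB97M-V/def2-TZVP//B3LYP-D3(BJ)/def2-SVP in the gas phase lies 0.4 kcal/mol over the calculated value and counts as a hit.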